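`O=[C:4]=[CH:7]Cl.COC(C[CH:3]=[O:1])OC>>COC(C[C@@H:3]1[C@@H:7](Cl)[C:4](=O)[O:1]1)OC`

`O=[C:4]=[CH:7]Cl.COC(=O)OC[CH:3]=[O:1]>>COC(=O)OC[C@H:3]1[C@H:7](Cl)[C:4](=O)[O:1]1`

The two reactions drawn here belong to one class: read from left to right, each is a [2+2] cycloaddition of a ketene with a carbonyl compound to a beta-lactone.

What stays the same in the dimethoxymethyl member and the methoxycarbonyloxy member is the reacting part. The ketene is chloroketene in both: C4 is the central carbon, double-bonded to its oxygen and to C7, and C7 carries the chlorine and one hydrogen. The other partner in both is an aldehyde, with C3 as the carbonyl carbon, O1 as its oxygen, and a methylene group on C3. Two bonds form: C7-C3 and C4-O1. C7-C4 drops to a single bond, and C3-O1 drops to a single bond. The one change lies on that methylene group. In the dimethoxymethyl member it carries a carbon bearing two methoxy groups, an acetal. In the methoxycarbonyloxy member it carries an oxygen joined to a carbonyl carbon that bears a methoxy group, a carbonate. In both, the methylene carbon stands between the group and C3, so the group sits not on an atom that gains a bond but on a neighbour of one. Each product is a beta-lactone, a four-membered ring. That ring runs through O1, C3, C7 and C4, with a carbonyl oxygen on C4, the chlorine on C7 and the side chain on C3.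

At 1.0 kcal/mol or less a gap counts as too close to call; every barrier below is an electronic energy in the gas phase; the geometries come from B3LYP-D3(BJ)/def2-SVP for both levels; for either member a barrier is the height above the separated molecules.

At B3LYP-D3(BJ)/def2-SVP the calculation gives 10.1 kcal/mol for the dimethoxymethyl member and 11.8 kcal/mol for the methoxycarbonyloxy member: the two lie 1.7 kcal/mol apart, and the dimethoxymethyl member has the lower barrier.

The dimethoxymethyl member's barrier stands at 13.4 kcal/mol and the methoxycarbonyloxy member's at 14.8 kcal/mol at B3LYP-D3(BJ)/def2-TZVP; between the two lies a gap of 1.4 kcal/mol, the dimethoxymethyl member being the lower.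

Between B3LYP-D3(BJ)/def2-SVP and B3LYP-D3(BJ)/def2-TZVP the two barriers move by +3.3 kcal/mol (the dimethoxymethyl member) and +3.0 kcal/mol (the methoxycarbonyloxy member); the gap, the methoxycarbonyloxy member's barrier less the dimethoxymethyl member's, goes from +1.7 kcal/mol to +1.4 kcal/mol: a move of 0.3 kcal/mol.

With 461 pairs of 357 reactions of this class counted, the median size of a barrier's move is 2.8 kcal/mol, that of a gap's move 0.4 kcal/mol; 0.8 kcal/mol or less holds for eight of ten gaps; 338 of the pairs have a gap that is called at B3LYP-D3(BJ)/def2-SVP: at B3LYP-D3(BJ)/def2-TZVP the order is kept in 323 of these, turned round in none and too close to call in 15; this pair is one of those counted.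

Where a further pair of the class comes in, the gap at B3LYP-D3(BJ)/def2-TZVP is usually found within 0.8 kcal/mol of the gap at B3LYP-D3(BJ)/def2-SVP; against a gap's 0.4 kcal/mol, a barrier's own median move is 2.8 kcal/mol: twice as much or more; what is counted is how the change of level carries through a pair, not the error of either level.

Here the gap moves by 0.3 kcal/mol and so lies within the 0.8 kcal/mol that eight of ten keep; the dimethoxymethyl member has the lower barrier at B3LYP-D3(BJ)/def2-SVP and at B3LYP-D3(BJ)/def2-TZVP alike: the order holds.

How often such an estimate holds was counted on some computed cases of the class; for further cases it may hold less often.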